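Bonds to make and break, read off the labels in `CO/[CH:2]=[CH:3]\C.C[C:10](=[O:8])[O:5][OH:9]>>CO[C@@H:2]1[C@H:3](C)[O:9]1.C[C:10]([OH:8])=[O:5]`: C3-O9, C2-O9 and H9-O8 form, O9-H9 and O9-O5 break. The step drawn here, read from left to right, is an epoxidation of an alkene by a peracid (the Prilezhaev reaction).

Note to self: go through the partners atom by atom. The alkene is `C/[CH:3]=[CH:2]\OC`. Its double bond joins C2 and C3. C2 bears a methoxy group, attached through its oxygen, and one hydrogen. C3 bears a methyl group and one hydrogen. As drawn, the methoxy and methyl groups stand on the same side of the double bond. Each alkene carbon thus carries one substituent: C2 has an oxygen directly attached, and C3 has a carbon group.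

The peracid is `C[C:10](=[O:8])[O:5][OH:9]`. Walk along its chain: a methyl group on C10, C10 doubly bonded to O8 and singly bonded to O5, O5 joined to O9, and O9 capped by H9. O9 is the end oxygen of the chain, and it is the atom that has to end up on the alkene. O5 and O8 stay on C10 throughout, and so does the methyl group.

Now the bookkeeping on the peracid side. O9 parts from O5 and gives up H9, so O9-O5 breaks and O9-H9 breaks. H9 lands on O8, and H9-O8 is the new bond there. O5-C10 rises to a double bond. C10-O8 drops to a single bond. The two oxygens on C10 swap roles: the carbonyl oxygen becomes the hydroxyl oxygen, and the oxygen that held the peroxide link becomes the carbonyl oxygen.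

On the alkene side, C3-O9 and C2-O9 are both new bonds to the one oxygen, and C3-C2 drops to a single bond. The first product is `CO[C@H:2]1[O:9][C@H:3]1C`, a three-membered ring of C2, C3 and O9, with the methoxy group on C2 and the methyl group on C3. The second is the carboxylic acid `C[C:10](=[O:5])[OH:8]`, with the former H9 on O8 and O5 as its carbonyl oxygen. All of this is written as a single step.

At B3LYP-D3(BJ)/def2-SVP in the gas phase: electronic energies, counted from the complex of the two partners; a bond's progress is the share made of its change in Wiberg bond order between the path's two ends. The step has a barrier of 13.1 kcal/mol and a reaction energy of -58.7 kcal/mol. The saddle point in numbers: C3-O9 2.07 Å (bond order 0.30), C2-O9 2.30 Å (bond order 0.17), H9-O8 1.71 Å (bond order 0.12), O9-H9 1.00 Å (bond order 0.75) and O9-O5 1.81 Å (bond order 0.53). The 120 steps of its class, computed alike, have a median of 28% for how far the several forming and breaking bonds have come at the saddle point, and eight of ten lie between 23% and 32%; here it is 22% on the mean: this step lies at the lower edge of that span, within a point of its end. Of these steps the half with a reaction energy of -52.6 kcal/mol or under has its saddle points at a median of 27%, the other half at 29%: in this class the bonds have come less far at the saddle points of the more downhill steps; this step is of the more downhill half. Its class beside two others computed alike, in the order of their median reaction energies; each gives that median and the median of how far the bonds have come at the saddle points: this step's own class, 120 steps: -52.6 kcal/mol, 28%; 54 steps of the kind a ring closure of an alpha-diazoimine to a 1,2,3-triazole: -22.4 kcal/mol, 20%; 67 steps of the kind a [1,7]-sigmatropic hydrogen shift: -3.7 kcal/mol, 49%. On a next step of this step's class allow for 5 points to either side of the class's median: eight of ten or more of its steps lie within that; less far the more downhill that next step is.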